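How far along its path does the saddle point of this step lie, and does the step go with the others of its class?

Let us begin with the groups at the reacting atoms, as the drawing shows them: `[CH2:4]=[S+:5][O-:1].C[C:6]#[C:9]C(F)F>>C[C:6]1=[C:9](C(F)F)[O:1][S:5][CH2:4]1`. C4 carries two hydrogens and is bonded to S5, so that end of the sulfine is a plain methylene end. S5 is bonded only to C4 and O1, and O1 is the terminal atom. In the alkyne, C6 bears a methyl group and C9 bears a difluoromethyl group, whose carbon holds two fluorine atoms and one hydrogen. Neither alkyne carbon carries a hydrogen of its own.

The step drawn here, read from left to right, is a 1,3-dipolar cycloaddition of a sulfine (a thiocarbonyl oxide) to an alkyne.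

Now let us take the step slowly, atom by atom. The sulfine `[CH2:4]=[S+:5][O-:1]` is drawn with a positive formal charge on S5, a negative formal charge on O1, and a double bond between C4 and S5. The alkyne `C[C:6]#[C:9]C(F)F` has a triple bond between C6 and C9. Two new bonds are needed. C4-C6 forms, joining the methylene end to the alkyne carbon with the methyl group. O1-C9 forms, joining the terminal oxygen to the alkyne carbon with the difluoromethyl group. Nothing in the drawing comes apart: each pair of atoms bonded on the left stays bonded on the right. What alters is the order of the bonds. C4-S5 drops to a single bond. C6-C9 drops to a double bond, the only double bond in the product. S5-O1 is drawn as a single bond on both sides of the arrow.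

The product `C[C:6]1=[C:9](C(F)F)[O:1][S:5][CH2:4]1` carries no formal charges. It is a ring of five atoms, three carbons, one oxygen and one sulfur, running C4, C6, C9, O1, S5 and back to C4. The methyl group stays on C6 and the difluoromethyl group stays on C9, and C4 is now a methylene group between S5 and C6.

At the saddle point, the reacting atoms form a ring of five atoms. Our question is how far C4-C6 and O1-C9 have come there.

Energies are electronic, at B3LYP-D3(BJ)/def2-SVP in the gas phase, counted from the complex of the two partners; how far a bond has come means the share made of its change in Wiberg bond order between the path's two ends. The step has a barrier of 18.9 kcal/mol and a reaction energy of -57.4 kcal/mol. The saddle point has C4-C6 at 2.19 Å (bond order 0.36) and O1-C9 at 2.20 Å (bond order 0.27). At the saddle point the two forming bonds have come 30% of their way on the mean; its class, 405 steps computed alike, has a median of 30%, with eight of ten from 28% to 31%: this step lies at that median. Up to a reaction energy of -57.5 kcal/mol, their median, these steps make up the more downhill half, with saddle points at a median of 29%; the other half at 30%: within a point of each other: in this class the two halves do not part; this step is of the less downhill half. Taken class by class, 87 classes computed alike: the classes' saddle points lie at a median of 27% in the third with the most downhill median reaction energies (-107.9 kcal/mol to -31.5 kcal/mol), 39% in the middle third, 51% in the third at the uphill end (-9.5 kcal/mol to +39.7 kcal/mol); this step's class, at -57.5 kcal/mol, belongs to the first third; for related steps textbooks know this direction, the more downhill the earlier the saddle point, as the Hammond postulate. In this step's class the bonds have come within 2 points of the class's median in eight of ten or more of the steps: so much to allow for on a next step of the class. The def2-SVP basis is too small for the bonds of oxidised sulfur. With the geometries unchanged, a better level, ωB97M-V/def2-TZVP, gives this step a barrier of 26.1 kcal/mol and a reaction energy of -46.9 kcal/mol. At ωB97M-V/def2-TZVP the median reaction energy for this step's class would be about -50 kcal/mol in place of -57.5 kcal/mol.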